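Look at what sits on the reacting atoms before anything else. One partner is `C[C:1]#[C:7]O`: a triple bond between C1 and C7, with a methyl group on C1 and a hydroxyl group on C7. The other is `N[C:6](=[CH2:4])[CH3:5]`: C6 carries an amino group, a double bond to the methylene carbon C4 and a single bond to the methyl carbon C5, which holds H5. The product is `C/[C:1](=[CH:7]\O)[CH2:4][C:6](N)=[CH2:5]`.

Which bonds must change? C4-C1 forms and H5-C7 forms, while C5-H5 breaks. In the drawings C5-C6 rises to a double bond, C6-C4 drops to a single bond, and the triple bond between C7 and C1 becomes a double bond. Count the reacting atoms round: C1, C7, H5, C5, C6, C4. That is a ring of six atoms at the transition state.

What would you expect from the drawings alone? A forecaster who saw only the structures reasoned that the amino group pushes electron density onto C4. It therefore expected the carbon-carbon bond to change before the methyl carbon lets go of its hydrogen. The forecaster thought that the hydroxyl group makes C1 the electron-rich end of the triple bond, so that the pairing with C4 should be mismatched and the barrier should stay high. It also expected a triple bond to be a poor partner for this kind of hydrogen transfer. The forecaster pictured all changes within a single passage. It assumed that bond making and bond breaking would balance, and that the transition state would therefore lie midway.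

Now walk the path. Two conventions come first. On the energies, what follows is electronic energy at B3LYP-D3(BJ)/def2-SVP in the gas phase wherever nothing else is named, with each barrier counted from the complex of the two partners. On the bonds, by bond order is meant the Wiberg bond order in the IAO basis, by charge the IAO charge.

Stop on the way up and look at the three distances around the ring: at 25% of the stretch of the path in which the bonds change the electronic energy at B3LYP-D3(BJ)/def2-SVP in the gas phase is 31.7 kcal/mol above the complex of the two partners, with H5-C7 at 1.85 Å (bond order 0.11), C4-C1 at 2.30 Å (0.21), C5-H5 at 1.15 Å (0.82). Where is the top? The calculation gives a barrier of 34.4 kcal/mol in electronic energy above the complex of the two partners at B3LYP-D3(BJ)/def2-SVP in the gas phase. Right beside it stands a barrier of 40.7 kcal/mol in electronic energy above the complex of the two partners at ωB97M-V/def2-TZVP//B3LYP-D3(BJ)/def2-SVP in the gas phase. On the height: the blind forecast of 31.0 kcal/mol for the barrier in electronic energy above the complex of the two partners at B3LYP-D3(BJ)/def2-SVP in the gas phase came out 3.4 kcal/mol too low.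

How far along the bond changes does that top lie? On the position: the blind forecast that the transition state would be central does not hold: judged by how far the bond changes have come, the transition state is early.

Next, look past the top, at the place where H5 sits between its two carbons and at the gap between C4 and C1: at 76% of the stretch of the path in which the bonds change the electronic energy at B3LYP-D3(BJ)/def2-SVP in the gas phase is -0.1 kcal/mol above the complex of the two partners, with H5-C7 at 1.10 Å (bond order 0.84), C4-C1 at 1.85 Å (0.85), C5-H5 at 1.80 Å (0.08).

Does the path pause anywhere between these stations? On the shape of the path: the blind forecast that the path would run in one stage holds: the path runs in one stage.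

And which bond goes when? On the sequence: the forecast that C4-C1 would change before C5-H5 along the path gets no firm call: the printed bond orders point both ways, with C4-C1 slightly ahead on the way up and C5-H5 slightly ahead past the top.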